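`C=[N:8][N:2](C)C.C[O:7][CH2:5][OH:1]`

Start with the ring in which the bonds change: at the saddle point the reacting atoms form a ring of six atoms. Can you walk round it? Go from N2 to H1, on to O1, C5, O7 and N8, and back to N2.

Where do these atoms come from? In `C=[N:8][N:2](C)C`, N8 carries a methylene end and N2 carries two methyl groups, with N2-N8 joining them. In `C[O:7][CH2:5][OH:1]`, C5 stands between O7, which bears a methyl group, and O1, which bears H1.

What has to happen along that ring? Two bonds form, H1-N2 and O7-N8. Three bonds break: O1-H1, C5-O7 and N2-N8. And C5-O1 rises to a double bond. Two molecules go in, and three come out: `C=O`, `C=NOC` and `CNC`.

The saddle point and the minima on both sides were optimised at B3LYP-D3(BJ)/def2-SVP, in the gas phase. Every other level you meet today is a single point on those geometries. So what is open? How high is the barrier at the level of the geometries, what does each other level give for it, and how large is each shift?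

One convention comes before any energy: barriers are counted from the separated molecules; unless something else is named they are given in electronic energy, in the gas phase, at B3LYP-D3(BJ)/def2-SVP. How high is the saddle point, then? The calculation finds a barrier of 70.5 kcal/mol in electronic energy above the separated molecules at B3LYP-D3(BJ)/def2-SVP in the gas phase.

Now leave the dispersion term out and keep the basis set. There you have a barrier of 77.4 kcal/mol in electronic energy above the separated molecules at B3LYP/def2-SVP//B3LYP-D3(BJ)/def2-SVP in the gas phase. Next, change both functional and basis set. This single point yields a barrier of 86.3 kcal/mol in electronic energy above the separated molecules at M06-2X/def2-TZVP//B3LYP-D3(BJ)/def2-SVP in the gas phase. And the remaining functional, on that same basis set? Its single point comes to a barrier of 81.1 kcal/mol in electronic energy above the separated molecules at ωB97M-V/def2-TZVP//B3LYP-D3(BJ)/def2-SVP in the gas phase.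

Now turn to the two sides of the step, taking the levels in the same sequence. You begin with a 35.7 kcal/mol reaction energy in electronic energy between the separate, relaxed molecules of the two sides at B3LYP-D3(BJ)/def2-SVP in the gas phase. Next comes a 32.0 kcal/mol reaction energy in electronic energy between the separate, relaxed molecules of the two sides at B3LYP/def2-SVP//B3LYP-D3(BJ)/def2-SVP in the gas phase. Then you have a 36.2 kcal/mol reaction energy in electronic energy between the separate, relaxed molecules of the two sides at M06-2X/def2-TZVP//B3LYP-D3(BJ)/def2-SVP in the gas phase. Closing the list is a 32.5 kcal/mol reaction energy in electronic energy between the separate, relaxed molecules of the two sides at ωB97M-V/def2-TZVP//B3LYP-D3(BJ)/def2-SVP in the gas phase.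

How far, then, does each barrier stand from the one at the level of the geometries? Begin with the dispersion term: at B3LYP-D3(BJ)/def2-SVP, in electronic energy, the D3(BJ) dispersion term lowers the barrier, counted from the separated molecules, by 7.0 kcal/mol. Now the next functional: going from B3LYP-D3(BJ)/def2-SVP to M06-2X/def2-TZVP//B3LYP-D3(BJ)/def2-SVP, in electronic energy in the gas phase, raises the barrier, counted from the separated molecules, by 15.8 kcal/mol. And for the remaining level, going from B3LYP-D3(BJ)/def2-SVP to ωB97M-V/def2-TZVP//B3LYP-D3(BJ)/def2-SVP, in electronic energy in the gas phase, raises the barrier, counted from the separated molecules, by 10.6 kcal/mol.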